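The bonds that have to be made and broken stand in this labelled drawing: `C[C:1]1(C)[S:2][CH:7]=[CH:5][CH:6]=[C:4]1c1cc(F)cc(F)c1>>C[C:1](C)=[C:4](c1cc(F)cc(F)c1)/[CH:6]=[CH:5]\[CH:7]=[S:2]`. The step drawn here, read from left to right, is a six-electron ring opening of a 2H-thiopyran, in which the bond from sulfur to the saturated ring carbon breaks, to an open-chain thiocarbonyl compound with a cis middle double bond.

S2-C1 is the one bond that breaks, and every other bond on the way changes its order within the same chain of atoms. In the reactant the six-membered ring runs C1, S2, C7, C5, C6, C4 and back to C1. C1 is the saturated ring carbon: it carries two methyl groups and has single bonds to S2 and to C4. S2 is the ring sulfur, singly bonded to C1 and to C7. C7, C5 and C6 each carry one hydrogen. Two ring double bonds are drawn, C7-C5 and C4-C6, joined through C6-C5. C4 carries a phenyl ring with two fluorine atoms, each meta to the carbon joined to C4.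

Once S2-C1 breaks, the ring is open. C1-C4 rises to a double bond, which gives C1, with its two methyl groups, an alkene end. C6-C5 rises to a double bond in the middle of the chain. S2-C7 rises to a double bond, and S2 now bears C7 alone as the thiocarbonyl sulfur at the far end. C4-C6 and C5-C7 each drop to a single bond.

B3LYP-D3(BJ)/def2-SVP, gas phase, for energies, geometries and harmonic frequencies alike; in this class one molecule passes through the saddle point, and both barriers count from the reactant at its lowest located minimum. At absolute zero the vibrations still hold energy, the zero-point energy; its change up to the saddle point corrects the electronic barrier. For this step the calculation gives 22.7 kcal/mol in electronic energy and 21.4 kcal/mol with zero-point energy: its correction is -1.3 kcal/mol. Among 53 steps of this class the correction runs from -1.5 kcal/mol to -1.2 kcal/mol in four cases of five, with -1.4 kcal/mol as its median; the step told here lies inside that range. To estimate a further step of this class, take 1.4 kcal/mol off its electronic barrier and expect to be within 0.2 kcal/mol, as for at least four in five counted steps. 22.7 kcal/mol less 1.4 kcal/mol leaves 21.3 kcal/mol; computed: 21.4 kcal/mol; the gap, 0.1 kcal/mol, lies inside the margin. This step's electronic barrier is better taken from ωB97M-V/def2-TZVP, which on the same geometries gives 30.7 kcal/mol.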